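Notes to self on the hydrogen shift `[H]/[O+]=[C-:5]\[CH:8]=C=O>>O=C=[C:8]=[CH:5]O`. The forecaster could see the two drawn structures, the list of changing bonds and the kind of calculation that was asked for. It could not see any computed length, bond order, charge or energy.

What the drawings give: the reactant `[H]/[O+]=[C-:5]\[CH:8]=C=O` has a formal negative charge on C5 and a formal positive charge on the neighbouring oxygen, which bears a hydrogen. C5 is bonded to C8, and C8 bears H8 and the cumulated carbonyl end. In the product `O=C=[C:8]=[CH:5]O` the former H8 sits on C5, and the formal charges are gone. C8-H8 breaks and C5-H8 forms. C5-C8 is drawn single in the reactant and rises to a double bond in the product, while the double bond drawn between C5 and its oxygen drops to a single bond. The reacting atoms C5, C8 and H8 make a ring of three atoms at the transition state.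

Now the reasoning toward the guesses. The forecaster pictured the reactant as a singlet carbene with a hydroxyl group on the carbene carbon. It reasoned that oxygen would feed its lone pair into the vacant orbital on C5, and it thought that this should make the shift costlier, since H8 would have to bring electron density into an orbital partly filled by oxygen. Against that, the forecaster argued that the hydrogen on C8 should be acidic in character and that the adjacent pi system should help spread the developing charge. The forecaster expected the product to lie below the reactant. From an energy-releasing shift it inferred that the transition state should look like the reactant, with C8-H8 stretched only somewhat and C5-H8 still long. The barrier was expected to stay under the strength of a carbon-hydrogen bond.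

Bond orders (Wiberg, IAO basis) and IAO charges are ours, at B3LYP-D3(BJ)/def2-SVP on the geometries of the RGD1 data set. The saddle point and the energies are that set's own: electronic energies at B3LYP-D3/TZVP in the gas phase, each side as the set optimised it. The set assigned the saddle point to this reaction with a trained classifier, and it reports no path followed from it at a DFT level. In the set the step runs the other way round, from the side told here as the product; the barrier at the set's level is counted from the set's own energies of the saddle point and of the side told here as the reactant.

Geometry of the three-membered ring comes next in my notes. The optimised saddle point has C8-H8 at 1.29 Å at the transition state. On that breaking bond, the forecast of 1.25 Å for C8-H8 is 0.04 Å shorter than the calculated value and counts as a hit. The other contact of H8 shows up as C5-H8 at 1.35 Å. The forecast of 1.40 Å for C5-H8 is 0.05 Å longer than the calculated value and counts as a hit.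

How far has each bond come in bond order? The analysis assigns a C8-H8 bond order of 0.44 and a C5-H8 bond order of 0.41, and the carbon-carbon edge of the ring has a C5-C8 bond order of 1.35. As shares of the change: C8-H8 stands at 50% of its change in bond order, and C5-H8 stands at 43% of its change in bond order. On average the two forming and breaking bonds stand at 46% of their change in bond order. As for where the saddle point stands between the two sides, the blind forecast that the transition state would be early does not hold: the transition state is central.

Energies. The step comes with a reaction energy of -23.2 kcal/mol. The way back has a reverse barrier of 75.6 kcal/mol above the product. In the forward direction the calculation finds a 52.4 kcal/mol barrier above the reactant. For the height of that climb, the blind forecast of 29.0 kcal/mol for the barrier lies 23.4 kcal/mol under the calculated value.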